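The forecaster had the drawn structures, the list of bonds that change, and the method and medium of the calculation. It had no energy, no optimised geometry and no bond order. Everything it said about the saddle point had to come from the drawing.

What does the drawing show? The reactant `O[C@@H:8]1[O:4][NH:5][CH2:1]1` is a ring of four atoms: C8, O4, N5 and C1. C8 carries a hydroxyl group and a hydrogen, N5 carries a hydrogen, and C1 is a methylene carbon. The products are `O[CH:8]=[O:4]` and `[NH:5]=[CH2:1]`. To get there, C8-C1 breaks and N5-O4 breaks. C8-O4 rises to a double bond, and C1-N5 rises to a double bond. The ring falls apart into two pieces, each holding one of the old ring bonds.

How high should the barrier be? The forecaster reasoned that a nitrogen-oxygen single bond is weak and that a small ring would be ready to open. It thought the hydroxyl group on C8 would support the growing carbonyl group, and that the lone pair on N5 would help C1 in the same manner. From these points it expected a barrier of the size usual for the fragmentation of small heterocycles with one weak bond between heteroatoms.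

How long should the two breaking bonds be at the saddle point? The forecaster expected N5-O4 to be stretched further than C8-C1. It argued that the weak bond should give way more readily, and that the carbon-carbon bond should lengthen as the new pi systems take up the electrons.

Where on the path should the saddle point lie? The forecaster thought that the release of energy would pull the transition state toward the reactant side. It also reasoned that both bonds would have to stretch a good deal before the new pi bonds could form. Its guess was a central transition state.

Now the geometry. The starting ring has C8-C1 measuring 1.54 Å at the reactant end of the path and N5-O4 measuring 1.48 Å. The reacting atoms form a ring of four atoms at the saddle point, and the optimised structure there has C8-C1 measuring 1.77 Å at the transition state. The forecast of 1.90 Å for C8-C1 is 0.13 Å longer than the calculated value and counts as a hit.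

The other breaking bond comes next. In the same structure one finds N5-O4 measuring 2.00 Å. For this distance, the forecast of 2.00 Å for N5-O4 is exactly the calculated value and counts as a hit.

How is the motion across the saddle point shared out? The vibrational analysis yields a single imaginary frequency of 1114i cm-1. Within that mode, C8-C1 makes up 67% of the stretching of the two breaking bonds in the imaginary mode, and N5-O4 makes up 33% of the stretching of the two breaking bonds in the imaginary mode.

How far has the bonding changed? A word on the quantities: the charges are IAO charges and the bond orders are of Wiberg's kind, in the IAO basis, at B3LYP-D3(BJ)/def2-SVP. By this count C8-C1 has covered 38% of the way to its product bond order at the transition state, and N5-O4 has covered 48% of the way to its product bond order. The two bonds that stay in the fragments show a C1-N5 bond order of 1.25 and a C8-O4 bond order of 1.19. The analysis also assigns a synchronicity of 0.88 at the transition state, and the path has a single stage. On average the two breaking bonds stand at 43% of their change in bond order at the transition state. As to the place of the saddle point on the path, the blind forecast that the transition state would be central holds: the saddle point is central.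

What remains is the energy. The convention is this: unless something else is named, an energy here is an electronic energy at ωB97M-V/def2-TZVP on geometries from B3LYP-D3(BJ)/def2-SVP in the gas phase, and a barrier is counted from the minimum at the reactant end of the path. Between reactant ring and the pair of fragments the calculation finds a reaction energy in electronic energy between the minima at the two ends of the path at ωB97M-V/def2-TZVP//B3LYP-D3(BJ)/def2-SVP in the gas phase that comes to -46.3 kcal/mol. The climb out of the ring is a barrier in electronic energy above the minimum at the reactant end of the path at ωB97M-V/def2-TZVP//B3LYP-D3(BJ)/def2-SVP in the gas phase that comes to 42.4 kcal/mol. On this height, the blind forecast of 30.0 kcal/mol for the barrier in electronic energy above the minimum at the reactant end of the path at ωB97M-V/def2-TZVP//B3LYP-D3(BJ)/def2-SVP in the gas phase lies 12.4 kcal/mol under the calculated value.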